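How far does the barrier of this step depend on the kind of calculation, and what do I allow for on a next step of the same kind?

Start with the groups on the drawing. In `C[C:5](C)([C:1](=O)O)/[CH:2]=[NH+:6]\[CH2-:3]>>C[C:5](C)=[CH:2][NH:6][CH2:3][C:1](=O)O`, C5 carries two methyl groups and the carboxylic acid group, whose carbon is C1, and C5 is also bonded to C2, a carbon with one hydrogen. What changes in this step is this: a carbon-carbon bond forms, a carbon-carbon bond breaks, a carbon-carbon single bond becomes a double bond and a carbon-nitrogen double bond becomes a single bond; the class of this step holds steps that start from one molecule, taken from a public data set and computed anew, that share one pattern of such changes with it. In the steps of one class the same bonds change and the same ones share an atom; the members have at most 9 non-hydrogen atoms.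

Now the step itself. C2 is double-bonded to N6, which bears one hydrogen and the formal plus charge. N6 is also bonded to C3, a methylene end with the formal minus charge, and the two charges sit on neighbouring atoms of a molecule that is neutral overall. Four bonds separate C1 from C3 along the chain through C5, C2 and N6. The carboxylic acid group leaves C5 and ends up on C3: C1-C5 breaks and the new bond C3-C1 forms. In the same step, C5-C2 rises to a double bond and N6-C2 drops to a single bond. At the saddle point, the reacting atoms C1, C3, N6, C2 and C5 form a ring of five atoms. In the product `C[C:5](C)=[CH:2][NH:6][CH2:3][C:1](=O)O`, C3 is a neutral methylene bearing the carboxylic acid group, C5 bears its two methyl groups at the new double bond, and N6 is an uncharged amine nitrogen.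

Counted from the minimum at the reactant end of the path: electronic energies, gas phase, geometries from B3LYP-D3(BJ)/def2-SVP throughout. -1.4 kcal/mol: by so much this step's barrier moves from M06-2X/def2-TZVP, 15.7 kcal/mol, to ωB97M-V/def2-TZVP, 14.3 kcal/mol. The class's own record, 38 steps computed alike: a median move of -1.1 kcal/mol, eight of ten from -2.1 kcal/mol to -0.3 kcal/mol: this step lies inside that span. Take the barrier at M06-2X/def2-TZVP of a next step computed alike and add the median of its class; the barrier at ωB97M-V/def2-TZVP should lie within 1.0 kcal/mol of that: it held in eight of ten or more of these steps. With nothing added this step's barriers at M06-2X/def2-TZVP and at ωB97M-V/def2-TZVP lie 1.4 kcal/mol apart; once the median is added the distance is 0.3 kcal/mol (the sum: 14.6 kcal/mol): within the allowance. This step belongs to the 38 steps counted.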